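In `C[C:8](C)=[CH2:9].CN(N)[CH:6](C)[NH2:3]>>[H]/[N:3]=[C:6](\C)N(C)N.C[CH:8](C)[CH3:9]`, the carbon C6 of the saturated molecule bears a methyl group, the hydrogen H6, the amino nitrogen N3 and a hydrazine nitrogen, while the alkene carries two methyl groups on C8 and ends in the methylene carbon C9. Two carbon-hydrogen bonds form, a carbon-hydrogen bond breaks, a hydrogen-nitrogen bond breaks, a carbon-nitrogen single bond becomes a double bond and a carbon-carbon double bond becomes a single bond: this pattern the step shares with the other members of its class, steps that start from two molecules, all from a public data set, all recomputed at one level. Of a structure only the changing bonds, and which of them have an atom in common, decide on membership; 10 non-hydrogen atoms is the largest member's size.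

In the alkene, `[CH2:9]=[C:8](C)C`, C8 bears no hydrogen as drawn, while C9 bears two. Its partner, `C[CH:6]([NH2:3])N(C)N`, is a substituted hydrazine: one nitrogen of the nitrogen-nitrogen bond carries a methyl group and C6, and the other is a terminal amino group. C6 therefore holds four different groups, two of them attached through nitrogen. N3 carries two hydrogens, of which H3 is the one that takes part. Both molecules are drawn neutral. The two hydrogens stand on adjacent atoms, C6 and N3, and the two atoms that receive them, C8 and C9, are the double-bonded pair of the alkene. C8-H6 forms and H6-C6 breaks. C9-H3 forms and H3-N3 breaks. In the same step C6-N3 rises to a double bond and C8-C9 drops to a single bond. At the saddle point the reacting atoms C6, H6, C8, C9, H3 and N3 form a ring of six atoms. New in `[H]/[N:3]=[C:6](\C)N(C)N` is the carbon-nitrogen double bond, with C6 bearing the methyl group and the hydrazine nitrogen, and N3 bearing one hydrogen. New in `C[CH:8](C)[CH3:9]` are the two carbon-hydrogen bonds: C8 bears the former H6 and three methyl groups, one of which is C9 with the former H3.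

B3LYP-D3(BJ)/def2-SVP for energies, geometries and harmonic frequencies alike, ideal gases at 298.15 K and 1 atm each; in this class two molecules meet at the saddle point, and barriers count from the separated molecules. The Gibbs free energy of activation is the electronic barrier plus the changes in zero-point energy and thermal enthalpy, plus the entropy term, which is minus the temperature times the change in entropy. For this step the calculation gives 31.9 kcal/mol in electronic energy and 40.9 kcal/mol in free energy: its correction is +9.0 kcal/mol. Two molecules become one unit at the saddle point, so free motion turns into vibration: the entropy term alone comes to +12.9 kcal/mol. The class is counted over 51 steps: their median correction is +8.4 kcal/mol, and four in five of them fall between +7.5 kcal/mol and +9.2 kcal/mol; the step told here lies inside that range. With 8.4 kcal/mol added, the electronic barrier met the barrier in free energy within 0.9 kcal/mol in at least four of five counted steps; the same serves for a further step of the class. For this step the sum is 40.3 kcal/mol, the computed barrier 40.9 kcal/mol: a gap of 0.6 kcal/mol, inside the margin.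

How often such an estimate holds was counted on some computed cases of the class; for further cases it may hold less often.

This step's electronic barrier is better taken from ωB97M-V/def2-TZVP, which on the same geometries gives 43.5 kcal/mol.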